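We start at the reactant end of the path, with the structure on the board as drawn: `FC(F)(F)S[C:7]([O:6][CH2:4][CH:8]=[CH2:5])=[S:1]`. Next to it we write the whole change: `FC(F)(F)S[C:7]([O:6][CH2:4][CH:8]=[CH2:5])=[S:1]>>FC(F)(F)S[C:7](=[O:6])[S:1][CH2:5][CH:8]=[CH2:4]`. As drawn, from left to right, this step is a concerted [3,3] rearrangement of an O-allylic thiono compound to the S-allylic thiolo compound.

Let us read the atoms off the drawing. C7 carries S1 by a double bond, O6 by a single bond, and a further sulfur that bears the trifluoromethyl group. That sulfur and its group stay as they are on both sides of the arrow. O6 holds the allylic chain, which runs from the methylene carbon C4 through C8 to the methylene end C5, with the double bond between C8 and C5. On the right of the arrow, S1 holds C5, O6 is doubly bonded to C7, and the chain has its double bond between C4 and C8.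

So two bonds are at stake as drawn: S1-C5 forms and O6-C4 breaks. Around them, C7-O6 rises to a double bond, S1-C7 drops to a single bond, C4-C8 rises to a double bond and C8-C5 drops to a single bond. Going round S1, C7, O6, C4, C8 and C5 on the board, we get a ring of six atoms, and the calculation has them in a boat at the transition state.

We need two conventions for the walk along the path. For the energies, read every energy as electronic energy at B3LYP-D3(BJ)/def2-SVP in the gas phase unless the sentence names something else, and every barrier as measured from the minimum at the reactant end of the path. For the bonds, bond orders are Wiberg bond orders in the IAO basis.

Our eyes stay on S1-C5 and O6-C4: at 25% of the stretch of the path in which the bonds change the electronic energy at B3LYP-D3(BJ)/def2-SVP in the gas phase is 22.0 kcal/mol above the minimum at the reactant end of the path, with S1-C5 at 2.75 Å (bond order 0.17), O6-C4 at 1.83 Å (0.51).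

Where does the transition state lie? The transition state is reached at 33% of the stretch of the path in which the bonds change.

How high does the energy stand there? The calculation has a barrier in electronic energy above the minimum at the reactant end of the path at B3LYP-D3(BJ)/def2-SVP in the gas phase that comes to 22.5 kcal/mol. Right beside it we put a barrier in electronic energy above the minimum at the reactant end of the path at ωB97M-V/def2-TZVP//B3LYP-D3(BJ)/def2-SVP in the gas phase that comes to 27.7 kcal/mol.

How far along are S1-C5 and O6-C4 at that saddle point, on the scale of bond order? At the transition state the two forming and breaking bonds stand, on average, at 40% of their change in bond order; under 40% counts as early and over 60% as late, so it is central; the per cent of the stretch measures something else, the place on the way.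

Which of the two has come further there? At the transition state, O6-C4 is further along than S1-C5.

And do the two bonds change together or one after the other? Along the path S1-C5 lags behind O6-C4. In numbers, O6-C4 reaches half of its change at 30% of the stretch of the path in which the bonds change, and S1-C5 reaches half of its change at 52% of that stretch. The path has a single stage.

We turn again to S1-C5 and O6-C4: at 99% of the stretch of the path in which the bonds change the electronic energy at B3LYP-D3(BJ)/def2-SVP in the gas phase is 2.5 kcal/mol above the minimum at the reactant end of the path, with S1-C5 at 1.98 Å (bond order 0.88), O6-C4 at 2.59 Å (0.02).

The path goes on beyond the point at 99% of that stretch: the energy there is still 15.7 kcal/mol above the minimum at the product end of the path. The calculation gives a reaction energy in electronic energy between the minima at the two ends of the path at B3LYP-D3(BJ)/def2-SVP in the gas phase that comes to -13.2 kcal/mol.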